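Student: How high is the barrier when the substrate meets the norbornene, and how long are the two forming bonds at the saddle point?

Tutor: Let us take it as a forecaster did, one who saw the structures and the bonds that change, and who saw no number from the calculation. Here is what lay on the table: `n1c2cccc(O)c2c(nc1NC(c1ccc(cc1)-[c:10]1[n:7][n:5][c:6](C)[n:11][n:1]1)=O)N.[CH:3]1[C@H]2C[C@H](CC2)[CH:2]=1>>c12cccc(O)c2c(nc(NC(c2ccc([C@:10]34[N:7]=[N:5][C@@:6]([C@H:3]5[C@@H]6CC[C@@H](C6)[C@H:2]53)(C)[N:11]=[N:1]4)cc2)=O)n1)N`. As drawn, the step is a cycloaddition of an alkene to a tetrazine, as far as the bicycle that still holds nitrogen.

Read the left side with me. In the substrate, C6 carries a methyl group. Across the ring, C10 carries an aryl group, and that aryl ring bears an amide link. In the norbornene, C2 and C3 are the two carbons of the double bond. Two bonds form, C10-C2 and C6-C3, and each joins a ring carbon of the substrate to an alkene carbon. On the right side, N5-N7 and N1-N11 are drawn as double bonds, while C2-C3 and the four carbon-nitrogen bonds at C6 and C10 are now single bonds. You can ask two things of such a drawing: how high the climb is, and how long each forming bond is at the transition state.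

The forecaster reasoned that the aryl group on C10 would withdraw some electron density. It thought this would make the ring a slightly better acceptor. The methyl group on C6 should donate slightly, so the forecaster judged the ring to be only moderately activated overall. The forecaster reasoned that the barrier would include the loss of contact between the two molecules. It thought the large aryl group might deepen that contact, and it expected a somewhat higher barrier for that reason.

On the bonds, the forecaster expected both to be long. It expected a mild difference between them, given an unsymmetrical ring. It reasoned that the conjugation of the aryl group with the ring would be best preserved if C10 stayed planar for longer. It thought the methyl-bearing C6 could pyramidalize more easily. The forecaster concluded that C6-C3 should be the shorter bond and C10-C2 the longer.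

Now to the calculation. Behind geometries and energies stands OrbMol v2, a neural network potential. The potential was built to copy ωB97M-V in def2-TZVPD. A small network trained on like steps at the potential's target DFT level corrected geometries and energies alike. For what comes next, the scale is gas-phase electronic energy, from the complex of both partners. The climb comes out as a barrier of 14.9 kcal/mol. The blind forecast of 14.0 kcal/mol for the barrier was 0.9 kcal/mol too low. The step as a whole comes with a reaction energy of -21.9 kcal/mol, between the path's two minima. The barrier counts from a single conformer and arrangement of the partners, and a lower one is not ruled out.

Next, the electrons and the bonds. GFN2-xTB gave both the charges and the Wiberg bond orders. The substrate has taken up electron density at the saddle point, and the norbornene has given up electron density at the transition state. The alkene of the norbornene shows a C2-C3 bond order of 1.52 at the transition state. The bonds around C10 carry an N7-C10 bond order of 1.22 and a C10-N1 bond order of 1.25. Those around C6 carry a C6-N5 bond order of 1.22 and a C6-N11 bond order of 1.25. The two nitrogen-nitrogen bonds show an N5-N7 bond order of 1.56 and an N1-N11 bond order of 1.51. Now the two forming bonds, which stand at a C10-C2 bond order of 0.26 and a C6-C3 bond order of 0.30.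

For scale, the two new bonds show C10-C2 at 1.56 Å at the product end of the path and a C6-C3 distance of 1.55 Å at the product end of the path. Against those, the calculation yields C10-C2 of length 2.20 Å in the transition state. The forecast of 2.26 Å for C10-C2 turned out 0.06 Å too long. The partner bond shows a C6-C3 length of 2.15 Å at the saddle point. The forecast of 2.17 Å for C6-C3 lay 0.02 Å too long.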